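`C/[N:4]=[CH:3]/[CH:1]=[C:9](/C(=O)C(F)(F)F)[CH3:5]`

The H5-N4 bond has to be made and the H5-C5 bond broken in `C/[N:4]=[CH:3]/[CH:1]=[C:9](/C(=O)C(F)(F)F)[CH3:5]>>C[NH:4]/[CH:3]=[CH:1]\[C:9](C(=O)C(F)(F)F)=[CH2:5]`. C5 is the carbon of a methyl group on C9, and C9 also carries the trifluoroacetyl group. N4 carries a methyl group of its own and has no hydrogen in the reactant. Between C5 and N4 the chain runs through C9, C1 and C3. As drawn, from left to right, this step is a [1,5] sigmatropic shift of hydrogen from a methyl group, cis to the imine carbon and facing the lone pair of nitrogen, to the nitrogen of a 1-azadiene, giving a dienamine. In the drawn product, C5-C9 rises to a double bond and C1-C3 rises to a double bond, while C9-C1 drops to a single bond and C3-N4 drops to a single bond.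

The saddle point of this step and the minima on both sides were optimised at B3LYP-D3(BJ)/def2-SVP in the gas phase, and the other levels here are single points on those geometries. How high does the saddle point stand above the reactant? How far does that number differ from one level to another? What follows is electronic energy at B3LYP-D3(BJ)/def2-SVP in the gas phase, with each barrier counted from the reactant at its lowest located minimum, wherever nothing else is named. For the optimised structures themselves, the calculation finds a barrier of 26.3 kcal/mol at B3LYP-D3(BJ)/def2-SVP in the gas phase, in electronic energy, above the reactant at its lowest located minimum. A single point with a second functional on the same basis set carries a barrier of 27.7 kcal/mol at ωB97X-D/def2-SVP//B3LYP-D3(BJ)/def2-SVP in the gas phase, in electronic energy, above the reactant at its lowest located minimum. With the basis set changed as well, the single point carries a barrier of 29.4 kcal/mol at ωB97X-D/def2-TZVP//B3LYP-D3(BJ)/def2-SVP in the gas phase, in electronic energy, above the reactant at its lowest located minimum.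

Now the two ends of the step, the reactant and the product. The optimised structures are separated by a reaction energy of 1.2 kcal/mol at B3LYP-D3(BJ)/def2-SVP in the gas phase, in electronic energy, between the reactant and the product, each at its lowest located minimum. The single point with the second functional on the same minima yields a reaction energy of 2.0 kcal/mol at ωB97X-D/def2-SVP//B3LYP-D3(BJ)/def2-SVP in the gas phase, in electronic energy, between the reactant and the product, each at its lowest located minimum. The single point with the changed basis set yields a reaction energy of 3.5 kcal/mol at ωB97X-D/def2-TZVP//B3LYP-D3(BJ)/def2-SVP in the gas phase, in electronic energy, between the reactant and the product, each at its lowest located minimum.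

How far does each single-point barrier stand from the barrier of the optimised structures? From B3LYP-D3(BJ)/def2-SVP to ωB97X-D/def2-SVP//B3LYP-D3(BJ)/def2-SVP the barrier, counted from the reactant at its lowest located minimum, rises by 1.4 kcal/mol; both barriers are in electronic energy in the gas phase. For the changed basis set, from B3LYP-D3(BJ)/def2-SVP to ωB97X-D/def2-TZVP//B3LYP-D3(BJ)/def2-SVP the barrier, counted from the reactant at its lowest located minimum, rises by 3.1 kcal/mol; both barriers are in electronic energy in the gas phase.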